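I start with the reactant as drawn, `C=[CH:9][NH:2][C:6](C)(C)[NH:5]N`. C6 is the hub. It carries two methyl groups and two nitrogens, N2 and N5. N5 bears a further amino group, so this end is a hydrazino unit. N2 carries one hydrogen and the vinyl group, and it is joined to that group through C9. C9 holds H9 and a double bond to a terminal methylene carbon.

Now the products, `C=[C-:9][NH+:2]=[C:6](C)C` and `N[NH2:5]`. Hydrazine leaves with the former H9 on N5. What stays has a formal negative charge on C9 and a formal positive charge on N2. I list the changes. N5-H9 forms. C9-H9 breaks. C6-N5 breaks. C6-N2 rises to a double bond. The atoms H9, C9, N2, C6 and N5 are linked in a row, and the hydrogen goes from one end of that row to the other.

What would one expect from the structures alone? The forecaster reasoned that the motion should start at C6-N5, with the lone pair on N2 pushing toward C6 as the hydrazino group departs. The forecaster thought that the two methyl groups on C6 would steady the growing positive charge there. It reasoned that N5 would pull H9 off C9 only once it had become basic enough, since a vinylic carbon-hydrogen bond should be strong. So the forecaster expected C6-N5 to change before N5-H9, and it expected a second stage beyond the transition state in which the proton would finish moving. The forecaster judged that the charged product pair should lie high with nothing around it to steady the charges, so the transition state should come late. The forecaster also expected a large barrier, since two bonds would break while charge separates.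

Now I follow the path. I fix my conventions: the level is B3LYP-D3(BJ)/def2-SVP in the gas phase and the energies are given in electronic energy, unless something else is named; a barrier is counted from the minimum at the reactant end of the path. Also, the charges are IAO charges and the bond orders are of Wiberg's kind, in the IAO basis.

Where is the top? The transition state lies at 50% of the stretch of the path in which the bonds change. There I look at H9 between its two partners and at the gap opening between C6 and N5. 50% into the stretch of the path in which the bonds change, the electronic energy at B3LYP-D3(BJ)/def2-SVP in the gas phase stands at 67.3 kcal/mol above the minimum at the reactant end of the path; N5-H9 is 1.10 Å long (bond order 0.68), C9-H9 is 1.77 Å long (0.24), C6-N5 is 2.04 Å long (0.38).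

Next I ask about the two bonds to H9 as a pair. Along the path C9-H9 and N5-H9 change together.

Then I go on toward the product end. What to watch there is the distance from C6 to the leaving nitrogen, and the energy. 98% into the stretch of the path in which the bonds change, the electronic energy at B3LYP-D3(BJ)/def2-SVP in the gas phase stands at 62.6 kcal/mol above the minimum at the reactant end of the path; N5-H9 is 1.04 Å long (bond order 0.83), C9-H9 is 2.06 Å long (0.10), C6-N5 is 2.50 Å long (0.08).

Now the height. For this path the calculation gives a barrier of 67.3 kcal/mol in electronic energy above the minimum at the reactant end of the path at B3LYP-D3(BJ)/def2-SVP in the gas phase. A single-point check on the same geometries yields a barrier of 70.6 kcal/mol in electronic energy above the minimum at the reactant end of the path at ωB97M-V/def2-TZVP//B3LYP-D3(BJ)/def2-SVP in the gas phase.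

I close the accounts one at a time. On the height: the blind forecast of 45.0 kcal/mol for the barrier in electronic energy above the minimum at the reactant end of the path at B3LYP-D3(BJ)/def2-SVP in the gas phase was 22.3 kcal/mol too low. The blind forecast that the transition state would be late holds: judged by how far the bond changes have come, the transition state is late. As for the number of stages, the forecast that the path would run in two stages does not hold: along the path the bonds change in one stage. Turning to the sequence of the leaving group and the proton, the forecast that C6-N5 would change before N5-H9 along the path has the numbers leaning against it: the bond orders at the transition state put N5-H9 ahead, though the lead is not wide enough on every measure for a firm call.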